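`CO[c:2]1o[cH:6][cH:9][cH:3]1.C/[CH:5]=[CH:1]/C#N>>CO[C@:2]12O[C@H:6]([CH:9]=[CH:3]1)[C@@H:1](C#N)[C@@H:5]2C`

`CS[c:2]1o[cH:6][cH:9][cH:3]1.C/[CH:5]=[CH:1]/C#N>>CS[C@@:2]12O[C@@H:6]([CH:9]=[CH:3]1)[C@H:1](C#N)[C@H:5]2C`

The two reactions drawn here belong to one class: read from left to right, each is a Diels-Alder reaction.

What stays the same in both reactions is the alkene and the furan ring it meets. The alkene is a trans nitrile: C5 carries a methyl group, C1 carries a cyano group, and a double bond joins C5 and C1. The furan is a five-membered ring of one oxygen and four carbons, running C2, C3, C9, C6, with the oxygen closing the ring between C6 and C2. In both reactions C2-C5 forms and C6-C1 forms, and no bond breaks outright. C2-C3, C9-C6 and C5-C1 each drop to a single bond, and C3-C9 rises to a double bond. The one change sits on C2: the methoxy member has a methoxy group there, joined through oxygen, and the methylthio member has a methylthio group, joined through sulfur. C2 is an atom that gains a new bond, so the changed group stands directly on a reacting carbon. Each product is a bicycle: a six-membered carbon ring, C2, C3, C9, C6, C1, C5, with the furan oxygen bridging C2 and C6. It keeps the methoxy or methylthio group on C2, the methyl group on C5 and the cyano group on C1.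

No lower barrier is named where the two lie within 1.0 kcal/mol; each structure is optimised at B3LYP-D3(BJ)/def2-SVP, and the harmonic frequencies are computed on it at the same level; a barrier means, for both members, the height above the separated molecules; every barrier below is computed at B3LYP-D3(BJ)/def2-SVP in the gas phase; 298.15 K and 1 atm, ideal gas, are the conditions of the free energies; at the saddle point the two molecules move as one: of two molecules' translation and rotation only one molecule's is left, and the free energy counts that loss where the electronic energy does not.

For the methoxy member the barrier in electronic energy is 17.2 kcal/mol, for the methylthio member it is 17.7 kcal/mol; at 0.5 kcal/mol apart the two are too close to call.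

In free energy the calculation gives 31.8 kcal/mol for the methoxy member and 33.1 kcal/mol for the methylthio member: the two lie 1.3 kcal/mol apart, and the methoxy member has the lower barrier.

With the change of the kind of energy the methoxy member's barrier moves by +14.6 kcal/mol and the methylthio member's by +15.4 kcal/mol; with its sign, as the methylthio member's barrier less the methoxy member's, the gap reads +0.5 kcal/mol and then +1.3 kcal/mol: a move of 0.8 kcal/mol.

Taking the counted pairs of the class together, 3,505 pairs of 3,749 reactions, a barrier's move has a median size of 15.0 kcal/mol, a gap's move one of 0.3 kcal/mol, and eight of ten gaps move by no more than 0.7 kcal/mol; 2,051 of the pairs have a gap that is called in electronic energy: in free energy the order is kept in 1,832 of these, turned round in 1 and too close to call in 218; the count takes in this pair too.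

Turning to a further pair of the class, the gap in electronic energy stands for the gap in free energy, give or take 0.7 kcal/mol in eight cases of ten; a single barrier is another matter: its median move, 15.0 kcal/mol, is at least twice the gap's, 0.3 kcal/mol; these numbers leave aside how near the harmonic treatment comes to the truth.

The gap of this pair moves by 0.8 kcal/mol, which lies beyond the 0.7 kcal/mol that covers eight cases of ten; too close to call in electronic energy, the pair's order is called in free energy: the methoxy member has the lower barrier.

How often such an estimate holds was counted on some computed cases of the class; for further cases it may hold less often.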